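`CC[C:3](C)=[N+:1]=[N-:4].C[Se][CH:7]=[CH2:9]`

I start with the bonds. C3-C7 forms. N4-C9 forms. Those are the two new bonds, and nothing breaks outright. I write the partners down: `CC[C:3](C)=[N+:1]=[N-:4]` and `C[Se][CH:7]=[CH2:9]`. The whole change is `CC[C:3](C)=[N+:1]=[N-:4].C[Se][CH:7]=[CH2:9]>>CC[C@@:3]1(C)[N:1]=[N:4][CH2:9][C@@H:7]1[Se]C`.

What do I read off the drawing? C3 carries an ethyl group and a methyl group, and it is double-bonded to N1. N1 bears the formal positive charge, N4 the formal negative one. In the other partner, C7 carries the methylseleno group and C9 is the plain methylene end. C3 goes to C7, N4 goes to C9. So a ring closes through C3, N1, N4, C9 and C7. The product is `CC[C@@:3]1(C)[N:1]=[N:4][CH2:9][C@@H:7]1[Se]C`. In it C3 is bonded to four neighbours, and C7 still holds the selenium.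

Inside the ring the drawing changes too. C3-N1 drops to a single bond. C7-C9 drops to a single bond. The reacting atoms form a ring of five atoms at the transition state.

Now my questions. Do the two new bonds change together or one after the other? Where on the path does the transition state lie? How high is the barrier?

I need conventions in place. For the energies, the level is B3LYP-D3(BJ)/def2-SVP in the gas phase and the energies are given in electronic energy, unless something else is named; a barrier is counted from the complex of the two partners. For the bonds, by bond order is meant the Wiberg bond order in the IAO basis, by charge the IAO charge.

I walk the path from the reactant end. I pick a point on the climb and look at the two gaps, carbon to carbon and nitrogen to carbon. 26% into the stretch of the path in which the bonds change, the electronic energy at B3LYP-D3(BJ)/def2-SVP in the gas phase stands at 10.7 kcal/mol above the complex of the two partners; C3-C7 is 2.54 Å long (bond order 0.13), N4-C9 is 2.44 Å long (0.14).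

That gives me both distances and both bond orders side by side at one place. Next I want the top itself. Where is it? In the calculation, the transition state lies at 46% of the stretch of the path in which the bonds change. I also want to know how the two new bonds stand against each other there. The computed answer is that at the transition state, C3-C7 and N4-C9 are about equally far along.

Now the height. The climb comes out as a 14.4 kcal/mol barrier in electronic energy above the complex of the two partners at B3LYP-D3(BJ)/def2-SVP in the gas phase. A second treatment on the same geometry yields a 15.3 kcal/mol barrier in electronic energy above the complex of the two partners at ωB97M-V/def2-TZVP//B3LYP-D3(BJ)/def2-SVP in the gas phase.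

I move on, past the top, toward the product. What to look at now? Again the same two gaps, and where the energy stands relative to my zero. 76% into the stretch of the path in which the bonds change, the electronic energy at B3LYP-D3(BJ)/def2-SVP in the gas phase stands at 1.2 kcal/mol above the complex of the two partners; C3-C7 is 1.94 Å long (bond order 0.75), N4-C9 is 1.86 Å long (0.73).

One question is still open, the one on sequence over the whole path. I take it up now. According to the computed bond orders, along the path C3-C7 and N4-C9 change together.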